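Read the step as drawn, `C=C/[CH:5]=[N+:3](/C)[O-:9].FC(F)[C:8]#[CH:2]>>C=C[C@@H:5]1[N:3](C)[O:9][C:8](C(F)F)=[CH:2]1`, one reacting atom at a time. C5 carries a vinyl group and a hydrogen, and it is double-bonded to N3. N3 carries a methyl group and O9, and it bears the formal positive charge, while O9 bears the formal negative charge. In the other partner, C8 carries a difluoromethyl group and is triply bonded to C2, which carries a hydrogen.

C5-C2 and O9-C8 are the new bonds. The ring they close in the product has five atoms: C5, N3, O9, C8 and C2. C5-N3 drops to a single bond, and C2-C8 is drawn as a double bond in the product.

As drawn, from left to right, this step is a 1,3-dipolar cycloaddition of a nitrone to an alkyne.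

How high is the barrier of this step? From which point is it counted, and how does the number depend on the level and the medium?

For the figures that come next, what follows is electronic energy at ωB97M-V/def2-TZVP on geometries from B3LYP-D3(BJ)/def2-SVP in the gas phase wherever nothing else is named, with each barrier counted from the separated molecules. The step has a 10.6 kcal/mol barrier in electronic energy above the separated molecules at ωB97M-V/def2-TZVP//B3LYP-D3(BJ)/def2-SVP in the gas phase.

The two partners also form a complex, and that minimum offers a second place to start the count. What is the climb from there to the same saddle point? The calculation finds a 17.7 kcal/mol barrier in electronic energy above the complex of the two partners at ωB97M-V/def2-TZVP//B3LYP-D3(BJ)/def2-SVP in the gas phase.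

How far apart do the two zeros lie at the level of the geometries? Counted from the complex of the two partners the barrier in electronic energy at B3LYP-D3(BJ)/def2-SVP in the gas phase is 9.7 kcal/mol higher than counted from the separated molecules. Keep basis-set superposition in mind: with a double-zeta basis, partners that sit close use each other's basis functions, so the complex and the saddle point both come out a few kcal/mol too low relative to the separated molecules.

The structures can stay as they are while the level changes. What does each level then give for the count from the separated molecules? Keeping the structures of the saddle point and of the minima on both sides as B3LYP-D3(BJ)/def2-SVP gave them, the barrier in electronic energy above the separated molecules in the gas phase is 7.1 kcal/mol at B3LYP-D3(BJ)/def2-SVP, 13.4 kcal/mol at B3LYP/6-31G(d), 9.6 kcal/mol at PBE0-D3(BJ)/def2-TZVP, 13.9 kcal/mol at ωB97X-D/def2-TZVP and 10.6 kcal/mol at ωB97M-V/def2-TZVP.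

How large is each shift against the level of the geometries? To begin with, going from B3LYP-D3(BJ)/def2-SVP to B3LYP/6-31G(d)//B3LYP-D3(BJ)/def2-SVP, in electronic energy in the gas phase, raises the barrier, counted from the separated molecules, by 6.3 kcal/mol. Next, going from B3LYP-D3(BJ)/def2-SVP to PBE0-D3(BJ)/def2-TZVP//B3LYP-D3(BJ)/def2-SVP, in electronic energy in the gas phase, raises the barrier, counted from the separated molecules, by 2.5 kcal/mol. For the remaining comparison, going from B3LYP-D3(BJ)/def2-SVP to ωB97X-D/def2-TZVP//B3LYP-D3(BJ)/def2-SVP, in electronic energy in the gas phase, raises the barrier, counted from the separated molecules, by 6.8 kcal/mol.

What happens to the barrier once a continuum surrounds the molecules? In the one medium, going from the gas phase to a conductor-like polarizable continuum model of acetonitrile at B3LYP-D3(BJ)/def2-SVP, in electronic energy, raises the barrier, counted from the separated molecules, by 3.7 kcal/mol, while going from the gas phase to the SMD (solvation model based on density) continuum model of acetonitrile at B3LYP-D3(BJ)/def2-SVP, in electronic energy, raises the barrier, counted from the separated molecules, by 3.0 kcal/mol. In the other medium, going from the gas phase to a conductor-like polarizable continuum model of toluene at B3LYP-D3(BJ)/def2-SVP, in electronic energy, raises the barrier, counted from the separated molecules, by 2.1 kcal/mol, while going from the gas phase to the SMD (solvation model based on density) continuum model of toluene at B3LYP-D3(BJ)/def2-SVP, in electronic energy, raises the barrier, counted from the separated molecules, by 1.8 kcal/mol.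

Where does the step lead, once the ring is closed?

The step has a reaction energy of -35.8 kcal/mol in electronic energy between the minima at the two ends of the path at B3LYP-D3(BJ)/def2-SVP in the gas phase. It also shows a reaction energy of -41.8 kcal/mol in electronic energy between the minima at the two ends of the path at ωB97M-V/def2-TZVP//B3LYP-D3(BJ)/def2-SVP in the gas phase.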